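The first thought on seeing `CN(C)C(=O)[C:6]1=[CH:5][CH:1]=[CH:7][C@@H:3]1[SiH:8](C)C>>CN(C)C(=O)[C:6]1=[CH:3][C@@H:7]([SiH:8](C)C)[CH:1]=[CH:5]1` goes to the silicon on its saturated ring carbon. The step drawn here, read from left to right, is a [1,5]-sigmatropic shift of a silyl group around a cyclopentadiene ring.

What is bonded to what? The ring in the drawing has five atoms. Going round it from the carbon that bears silicon, one meets C3, C7, C1, C5 and C6. C3 carries the silyl group, and its silicon, Si8, bears one hydrogen and two methyl groups. C6 carries the dimethylamide group. The ring double bonds of the reactant are C5-C6 and C7-C1, and those of the product are C3-C6 and C1-C5. Si8-C3 breaks and Si8-C7 forms, and C7 is a direct ring neighbour of C3.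

How would the silicon cross from one carbon to the other? The forecaster pictured a bridged arrangement with the silicon partially bonded to C3 and C7 at once. It reasoned that this bridge would be balanced between the two carbons. The forecaster concluded that the transition state would be central.

How long should those two partial bonds be? The forecaster reasoned from the size and polarisability of silicon that both would be long. Each should be stretched beyond a normal single bond. The forecaster expected the bond to C3 to be slightly shorter than the bond to C7.

How high should the barrier be? The forecaster judged this silicon shift to be facile. It pictured the transition state with some character of a silyl cation hovering over a ring anion. The forecaster reasoned that the amide group on C6 would spread the negative charge on the ring, and that this would ease the climb. The barrier should then be lower than for the same ring without the amide group.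

Now the calculation, beginning with the energy. For the energies that come next, barriers are counted from the minimum at the reactant end of the path; unless something else is named they are given in electronic energy, in the gas phase, at ωB97M-V/def2-TZVP//B3LYP-D3(BJ)/def2-SVP. The climb for this shift comes out as a barrier of 12.4 kcal/mol in electronic energy above the minimum at the reactant end of the path at ωB97M-V/def2-TZVP//B3LYP-D3(BJ)/def2-SVP in the gas phase. The blind forecast of 14.5 kcal/mol for the barrier in electronic energy above the minimum at the reactant end of the path at ωB97M-V/def2-TZVP//B3LYP-D3(BJ)/def2-SVP in the gas phase came out 2.1 kcal/mol too high. The step as a whole carries a 1.6 kcal/mol reaction energy in electronic energy between the minima at the two ends of the path at ωB97M-V/def2-TZVP//B3LYP-D3(BJ)/def2-SVP in the gas phase.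

How far has each silicon-carbon bond come at the saddle point? For what comes next, bond orders are Wiberg bond orders in the IAO basis and charges are IAO charges, at B3LYP-D3(BJ)/def2-SVP. The optimised structure shows an Si8-C3 bond order of 0.38 at the transition state beside an Si8-C7 bond order of 0.37. Si8-C3 has covered 52% of the way to its product bond order, and Si8-C7 has covered 49% of the way to its product bond order. On average the two forming and breaking bonds stand at 50% of their change in bond order. The path carries a synchronicity of 0.97 at the transition state. As to the place of the saddle point on the path, the blind forecast that the transition state would be central holds: the transition state is central. Si8-C3 and Si8-C7 are about equally far along at the transition state. Along the path Si8-C3 and Si8-C7 change together, and along the path the bonds change in one stage.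

What does the ring look like at that point? Around it the calculation has a C3-C6 bond order of 1.30 at the transition state and a C1-C5 bond order of 1.45. Alongside these stand a C7-C1 bond order of 1.34 and a C5-C6 bond order of 1.39.

What remains is the two distances. The bond that breaks starts from Si8-C3 measuring 1.95 Å at the reactant end of the path. The saddle point has Si8-C3 measuring 2.19 Å at the transition state. The forecast of 2.30 Å for Si8-C3 came out 0.11 Å too long, which counts as a hit. The bond that forms ends at Si8-C7 measuring 1.95 Å at the product end of the path. In the computed saddle point stands Si8-C7 measuring 2.22 Å at the transition state. On this second distance, the forecast of 2.36 Å for Si8-C7 came out 0.14 Å too long, which counts as a hit.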